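A: Start with the bookkeeping. In `N[C:7](=[C:6](O)O[CH3:9])[NH2:5]` the bond C9-H9 of the methoxy group breaks and the bond N5-H5 of one amino group breaks. The bond H5-H9 forms, and that pair of hydrogens leaves as `[H][H]`. The bond C9-C6 forms as well.

B: C9 is already joined to C6 through the methoxy oxygen, so the new link closes a ring of three atoms in the product, `[H]/[N:5]=[C:7](\N)[C:6]1(O)O[CH2:9]1`. What about the carbon skeleton between C6 and N5?

A: As drawn, C6-C7 drops to a single bond and C7-N5 rises to a double bond. The amino nitrogen that gives up H5 ends as an imine nitrogen, while the other amino group and the hydroxyl group on C6 stay as they are.

B: And the reacting atoms?

A: H5, N5, C7, C6, C9 and H9 make up a ring of six atoms at the transition state.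

B: Then my questions are these. Where on the path does the transition state lie? Do the two bonds to hydrogen give way together or one after the other? How high is the barrier?

A: Two conventions are needed to follow the path. On the energies, the level is B3LYP-D3(BJ)/def2-SVP in the gas phase and the energies are given in electronic energy, unless something else is named; a barrier is counted from the minimum at the reactant end of the path. On the bonds, bond orders are Wiberg bond orders in the IAO basis.

B: Begin at the reactant end of the stretch. Look at the distance between the two hydrogens and at the gap between C9 and C6.

A: 1% into the stretch of the path in which the bonds change, the electronic energy at B3LYP-D3(BJ)/def2-SVP in the gas phase stands at 39.8 kcal/mol above the minimum at the reactant end of the path; H5-H9 is 1.46 Å long (bond order 0.04), C9-C6 is 2.04 Å long (0.05), C9-H9 is 1.26 Å long (0.89), N5-H5 is 1.07 Å long (0.86).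

B: Now to the top of the profile. Where is it?

A: In the calculation, the transition state lies at 35% of the stretch of the path in which the bonds change.

B: The same four bonds there, please, with the two hydrogens in view again.

A: 35% into the stretch of the path in which the bonds change, the electronic energy at B3LYP-D3(BJ)/def2-SVP in the gas phase stands at 88.4 kcal/mol above the minimum at the reactant end of the path; H5-H9 is 0.89 Å long (bond order 0.62), C9-C6 is 1.96 Å long (0.42), C9-H9 is 1.76 Å long (0.26), N5-H5 is 1.53 Å long (0.28).

B: That leaves the question of order for the two bonds to hydrogen that are lost.

A: The computed path says that along the path C9-H9 and N5-H5 change together.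

B: And the new bond between the hydrogens, set against the loss of H9 from its carbon?

A: Here too, along the path C9-H9 and H5-H9 change together.

B: How does the ring closure stand at the saddle point against the hydrogen pair?

A: On that, H5-H9 is further along than C9-C6 at the transition state.

B: Does the path show any pause on the way?

A: The path runs in one stage.

B: Then the height of the climb.

A: The path's own level yields a barrier in electronic energy above the minimum at the reactant end of the path at B3LYP-D3(BJ)/def2-SVP in the gas phase that comes to 88.4 kcal/mol.

B: And with the second functional on the same geometries?

A: The single-point calculation gives a barrier in electronic energy above the minimum at the reactant end of the path at ωB97M-V/def2-TZVP//B3LYP-D3(BJ)/def2-SVP in the gas phase that comes to 95.5 kcal/mol.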